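`C/[C:3](c1cccc(F)c1)=[S+:7]\[O-:2].FC(F)(F)[C:9]#[CH:5]`

Five atoms make up the ring at the transition state: C3, S7, O2, C9 and C5. I write the step out in full: `C/[C:3](c1cccc(F)c1)=[S+:7]\[O-:2].FC(F)(F)[C:9]#[CH:5]>>C[C@:3]1(c2cccc(F)c2)[S:7][O:2][C:9](C(F)(F)F)=[CH:5]1`. The step drawn here, read from left to right, is a 1,3-dipolar cycloaddition of a sulfine (a thiocarbonyl oxide) to an alkyne. Now I read the drawing. C3 carries the methyl group and the fluorophenyl ring, and it is doubly bonded to S7. S7 holds O2. C9 carries the trifluoromethyl group, and C5 is the terminal carbon of the alkyne. Two bonds form: C3-C5 and O2-C9. C3-S7 drops to a single bond. C5-C9 drops to a double bond.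

That settles the structures. Now the height of the saddle point. Which kind of energy do I quote? From which starting point do I count? I fix my terms. Barriers are counted from the separated molecules; unless something else is named they are given in electronic energy, in the gas phase, at ωB97M-V/def2-TZVP//B3LYP-D3(BJ)/def2-SVP. I start with the bare figure. The calculation gives a barrier of 19.4 kcal/mol in electronic energy above the separated molecules at ωB97M-V/def2-TZVP//B3LYP-D3(BJ)/def2-SVP in the gas phase.

I take the kinds of energy one at a time. Zero-point energy is my next stop. The saddle point carries a barrier of 20.3 kcal/mol in electronic energy with zero-point energy above the separated molecules at ωB97M-V/def2-TZVP//B3LYP-D3(BJ)/def2-SVP in the gas phase. Enthalpy comes next, and I note a barrier of 19.8 kcal/mol in enthalpy above the separated molecules at ωB97M-V/def2-TZVP//B3LYP-D3(BJ)/def2-SVP in the gas phase. Free energy is the next kind. I write down a barrier of 32.9 kcal/mol in free energy (harmonic, 1 atm) above the separated molecules at ωB97M-V/def2-TZVP//B3LYP-D3(BJ)/def2-SVP in the gas phase. Going from electronic energy to free energy (harmonic, 1 atm) at B3LYP-D3(BJ)/def2-SVP in the gas phase raises the barrier, counted from the separated molecules, by 13.5 kcal/mol. The low modes get their own treatment now. That treatment yields a barrier of 33.9 kcal/mol in free energy (low modes after Grimme, 1 atm) above the separated molecules at ωB97M-V/def2-TZVP//B3LYP-D3(BJ)/def2-SVP in the gas phase.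

The standard state is the last item on my list. The standard state for dissolved species fixes each of them at unit molar concentration, in place of a fixed pressure. With that state I arrive at a barrier of 32.0 kcal/mol in free energy (low modes after Grimme, 1 M) above the separated molecules at ωB97M-V/def2-TZVP//B3LYP-D3(BJ)/def2-SVP in the gas phase.

One question remains: where does the count begin? Every figure so far starts from the separated molecules. The two partners also form a complex, a minimum at the reactant end of the path. From that minimum I read a barrier of 22.9 kcal/mol in electronic energy above the complex of the two partners at ωB97M-V/def2-TZVP//B3LYP-D3(BJ)/def2-SVP in the gas phase. The free-energy count from there shows a barrier of 25.1 kcal/mol in free energy (low modes after Grimme, 1 M) above the complex of the two partners at ωB97M-V/def2-TZVP//B3LYP-D3(BJ)/def2-SVP in the gas phase. How far apart do the two zeros lie? Counted from the complex of the two partners the barrier in electronic energy at B3LYP-D3(BJ)/def2-SVP in the gas phase is 5.9 kcal/mol higher than counted from the separated molecules. Keep basis-set superposition in mind: with a double-zeta basis, partners that sit close use each other's basis functions, so the complex and the saddle point both come out a few kcal/mol too low relative to the separated molecules.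

Where does the step lead? The ring closes in the product, `C[C@@]1(c2cccc(F)c2)C=C(C(F)(F)F)OS1`. The calculation finds a -48.3 kcal/mol reaction energy in electronic energy between the minima at the two ends of the path at ωB97M-V/def2-TZVP//B3LYP-D3(BJ)/def2-SVP in the gas phase. The step shows a -54.9 kcal/mol reaction energy in electronic energy between the minima at the two ends of the path at B3LYP-D3(BJ)/def2-SVP in the gas phase.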